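`CC(=O)OC[c:3]1[n:2][n:4](C)[c:7](=O)[o:1]1`

A forecaster working from the structures alone sees a five-membered ring of O1, C3, N2, N4 and C7, with an acetoxymethyl group on C3, a methyl group on N4 and a carbonyl oxygen on C7. It sees which bonds change, but it has no energy, no length and no bond order to hand. The reaction as drawn is `CC(=O)OC[c:3]1[n:2][n:4](C)[c:7](=O)[o:1]1>>CC(=O)OC[C:3]#[N+:2][N-:4]C.O=[C:7]=[O:1]`. The step drawn here, read from left to right, is a loss of carbon dioxide from a 1,3,4-oxadiazol-2(3H)-one to a nitrile imine. The drawing requires that C3-O1 and N4-C7 break, so C7 and O1 leave as carbon dioxide. What stays behind is an open chain in which C3-N2 is drawn as a triple bond, with a formal positive charge on N2 and a formal negative charge on N4.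

The forecaster reasoned that the departing carbon dioxide would supply the driving force. It argued that the reactant would be a comfortable heterocycle and that the nitrile imine would be a high-energy species. It assumed that the acetoxymethyl group on C3 would do little electronically and that the methyl group on N4 would mildly stabilize the developing negative charge on that nitrogen; the second assumption is probably mistaken, since methyl is ordinarily a weak electron donor. The forecaster concluded that the barrier should follow from this gap between ring and open chain, and it committed to a figure.

The forecaster then turned to the two breaking bonds. It pictured C3-O1 as a ring single bond that would have to lengthen considerably for the triple bond to develop. The forecaster thought N4-C7 an amide-like bond that would be stiffer and would benefit from conjugation with the carbonyl; it reasoned that this bond should stretch less. The forecaster judged the step strongly endothermic on the electronic surface. A transition state should then resemble the products more than the reactant, and the forecaster placed it late for that reason.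

The energies come next. The level is ωB97M-V/def2-TZVP//B3LYP-D3(BJ)/def2-SVP in the gas phase and the energies are given in electronic energy, unless something else is named; a barrier is counted from the reactant at its lowest located minimum. For the step as a whole, the calculation has a reaction energy in electronic energy between the separate, relaxed molecules of the two sides at ωB97M-V/def2-TZVP//B3LYP-D3(BJ)/def2-SVP in the gas phase that comes to 48.7 kcal/mol. How high does the saddle point stand? The barrier in electronic energy above the reactant at its lowest located minimum in the gas phase, always with the saddle point and the minima on both sides as optimised at B3LYP-D3(BJ)/def2-SVP, comes to 55.1 kcal/mol at B3LYP-D3(BJ)/def2-SVP, 55.9 kcal/mol at B3LYP/6-31G(d), 55.7 kcal/mol at B3LYP-D3(BJ)/6-31G(d), 52.0 kcal/mol at B3LYP-D3(BJ)/def2-TZVP and 60.3 kcal/mol at ωB97M-V/def2-TZVP. The blind forecast of 39.0 kcal/mol for the barrier in electronic energy above the reactant at its lowest located minimum at ωB97M-V/def2-TZVP//B3LYP-D3(BJ)/def2-SVP in the gas phase came out 21.3 kcal/mol too low.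

Geometry is the next question, beginning with the ring bond to O1. The optimised structures have a C3-O1 distance of 1.36 Å at the reactant end of the path and a C3-O1 distance of 2.43 Å at the transition state. The forecast of 2.05 Å for C3-O1 came out 0.38 Å too short. The ring bond to the carbonyl carbon runs from an N4-C7 distance of 1.37 Å at the reactant end of the path to an N4-C7 distance of 1.70 Å at the transition state. The forecast of 1.75 Å for N4-C7 came out 0.05 Å too long, which counts as a hit.

Distances say where the atoms stand, and bond orders say what remains of each bond. Charges are IAO charges and bond orders are Wiberg bond orders in the IAO basis, at B3LYP-D3(BJ)/def2-SVP. The saddle point carries C3-O1 with a bond order of 0.12 at the transition state and N4-C7 with a bond order of 0.57. The other ring bonds show C3-N2 with a bond order of 2.18, C7-O1 with a bond order of 1.60 and N2-N4 with a bond order of 1.34. At one end of the breaking carbon-oxygen bond, the computed structures have a charge of 0.30 e on C3 at the reactant end of the path and a charge of 0.17 e on C3 at the transition state. At its other end they have a charge of -0.30 e on O1 at the reactant end of the path and a charge of -0.51 e on O1 at the transition state.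

The motion across the saddle point comes from its vibrations, which include a single imaginary frequency of 265i cm-1. In that motion, C3-O1 makes up 72% of the stretching of the two breaking bonds in the imaginary mode, and N4-C7 makes up 28% of the stretching of the two breaking bonds in the imaginary mode. As for the course of the step, along the path the bonds change in one stage, and along the path C3-O1 changes before N4-C7.

How far has each breaking bond come at the saddle point? C3-O1 stands at 89% of its change in bond order at the transition state, and N4-C7 stands at 51% of its change in bond order. The two breaking bonds have made 70% of their change in bond order on average. The blind forecast that the transition state would be late holds: this is a late transition state.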